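`C/[CH:3]=[CH:5]/[CH:4]=[CH:1]/O`

Before any energy is trusted, it has to be clear which bonds it pays for. One bond has to be made: C1-C3 forms, joining the two ends of the diene unit in `C/[CH:3]=[CH:5]/[CH:4]=[CH:1]/O`. No bond has to be broken outright. Inside the chain, C1-C4 drops to a single bond, C5-C3 drops to a single bond, and C4-C5 rises to a double bond. The product is `C[CH:3]1[CH:1](O)[CH:4]=[CH:5]1`, in which the hydroxyl group stands on C1 and the methyl group on C3, so the two substituted carbons become neighbours across the new bond. At the saddle point the reacting atoms C1, C4, C5 and C3 form a ring of four atoms.

What has to be known next? How high is the saddle point above the open chain, and where does the closed product lie relative to it? And a second question, which a sceptic puts to every barrier: how does the number depend on the level that produced it? An energy means nothing until its convention is fixed. Here, what follows is electronic energy at B3LYP-D3(BJ)/def2-SVP in the gas phase wherever nothing else is named, with each barrier counted from the minimum at the reactant end of the path. The saddle point and the minima on both sides were optimised at that level, and every other level named below is a single point on those structures.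

For the closing of the chain the optimisation yields a barrier in electronic energy above the minimum at the reactant end of the path at B3LYP-D3(BJ)/def2-SVP in the gas phase that comes to 37.9 kcal/mol. The product end of the path comes with a reaction energy of 15.0 kcal/mol in electronic energy between the minima at the two ends of the path at B3LYP-D3(BJ)/def2-SVP in the gas phase.

What remains of these values when the dispersion term is left out of the name and all else is kept? The single points give a barrier in electronic energy above the minimum at the reactant end of the path at B3LYP/def2-SVP//B3LYP-D3(BJ)/def2-SVP in the gas phase that comes to 38.6 kcal/mol. Set against the geometry's own level, in electronic energy in the gas phase, the change from B3LYP-D3(BJ)/def2-SVP to B3LYP/def2-SVP//B3LYP-D3(BJ)/def2-SVP moves the barrier, counted from the minimum at the reactant end of the path, by 0.7 kcal/mol, which counts as about the same. The two ends of the path are then separated by a reaction energy of 15.8 kcal/mol in electronic energy between the minima at the two ends of the path at B3LYP/def2-SVP//B3LYP-D3(BJ)/def2-SVP in the gas phase.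

What does a level with another name in both parts give? The next in line returns a barrier in electronic energy above the minimum at the reactant end of the path at M06-2X/def2-TZVP//B3LYP-D3(BJ)/def2-SVP in the gas phase that comes to 38.5 kcal/mol. As for the difference, in electronic energy in the gas phase, the change from B3LYP-D3(BJ)/def2-SVP to M06-2X/def2-TZVP//B3LYP-D3(BJ)/def2-SVP moves the barrier, counted from the minimum at the reactant end of the path, by 0.6 kcal/mol, which counts as about the same. For the product it has a reaction energy of 11.9 kcal/mol in electronic energy between the minima at the two ends of the path at M06-2X/def2-TZVP//B3LYP-D3(BJ)/def2-SVP in the gas phase.

One level is left to ask, and the same two questions go to it. Its answer for the product is a reaction energy of 10.1 kcal/mol in electronic energy between the minima at the two ends of the path at ωB97M-V/def2-TZVP//B3LYP-D3(BJ)/def2-SVP in the gas phase. For the saddle point it finds a barrier in electronic energy above the minimum at the reactant end of the path at ωB97M-V/def2-TZVP//B3LYP-D3(BJ)/def2-SVP in the gas phase that comes to 37.2 kcal/mol. Against the starting value, in electronic energy in the gas phase, the change from B3LYP-D3(BJ)/def2-SVP to ωB97M-V/def2-TZVP//B3LYP-D3(BJ)/def2-SVP moves the barrier, counted from the minimum at the reactant end of the path, by 0.7 kcal/mol, which counts as about the same.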